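`CO[C@@H]1[C@@H](C)[C@@H:6]2[CH:9]=[CH:3][C@H:5]1[N:4]=[N:7]2`

A methoxy group sits on the ring carbon bonded to C5, and a methyl group sits on the ring carbon bonded to C6. Neither group stands on a reacting atom. C5 carries N4 and C6 carries N7, so the two nitrogen atoms bridge the six-membered carbocycle, and the alkene carbons C3 and C9 form the second bridge between C5 and C6. The reaction as drawn is `CO[C@@H]1[C@@H](C)[C@@H:6]2[CH:9]=[CH:3][C@H:5]1[N:4]=[N:7]2>>CO[C@@H]1[C@@H](C)[CH:6]=[CH:9][CH:3]=[CH:5]1.[N:7]#[N:4]`. The step drawn here, read from left to right, is a retro-Diels-Alder loss of dinitrogen from the bridged adduct of an azine and an alkene or allene. Reading the two sides against each other, C6-N7 and N4-C5 break. C3-C9 drops to a single bond, while C6-C9 and C5-C3 each rise to a double bond, and N7-N4 becomes the triple bond of dinitrogen.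

From these structures the forecaster reasoned that the very stable leaving dinitrogen should make the step strongly exothermic, and that the transition state should lie early. It reasoned that both substituents should act only weakly on the two carbon-nitrogen bonds because they stand one atom removed from those bonds. The two bonds should then lengthen in step, since the bicycle would hold both carbons in a nearly symmetric relation to the nitrogen pair. A single concerted stage was expected, with one transition state and no intermediate. The forecaster thought that dinitrogen should leave easily because the transition state would already gain part of the conjugation of the forming diene.

Now the path itself. Unless something else is named, an energy here is an electronic energy at B3LYP-D3(BJ)/def2-SVP in the gas phase and a barrier is counted from the minimum at the reactant end of the path. Bond orders are Wiberg bond orders in the IAO basis and charges are IAO charges. The two bonds to watch are C6-N7 and N4-C5: 1% into the stretch of the path in which the bonds change, the electronic energy at B3LYP-D3(BJ)/def2-SVP in the gas phase stands at 1.2 kcal/mol above the minimum at the reactant end of the path; C6-N7 is 1.58 Å long (bond order 0.87), N4-C5 is 1.59 Å long (0.87).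

Where does the transition state lie? The transition state lies at 25% of the stretch of the path in which the bonds change. The climb to this saddle point comes out as a 9.8 kcal/mol barrier above the minimum at the reactant end of the path, in electronic energy at ωB97M-V/def2-TZVP//B3LYP-D3(BJ)/def2-SVP in the gas phase. The profile along the path itself carries a 6.5 kcal/mol barrier above the minimum at the reactant end of the path, in electronic energy at B3LYP-D3(BJ)/def2-SVP in the gas phase. The blind forecast of 20.0 kcal/mol for the barrier in electronic energy above the minimum at the reactant end of the path at B3LYP-D3(BJ)/def2-SVP in the gas phase lies 13.5 kcal/mol over the calculated value. As for the place of the saddle point on the way, the blind forecast that the transition state would be early holds: judged by how far the bond changes have come at the transition state, 36% on average (under 40% early, over 60% late), the transition state is early; the per cent of the stretch says where it lies on the way, which is another measure.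

In which sequence do C6-N7 and N4-C5 change? The blind forecast that the two bonds would change together along the path holds: along the path N4-C5 and C6-N7 change together. The forecast that the path would run in one stage holds: along the path the bonds change in one stage.

Next come C6-N7 and N4-C5 once more: 98% into the stretch of the path in which the bonds change, the electronic energy at B3LYP-D3(BJ)/def2-SVP in the gas phase stands at 23.9 kcal/mol below the minimum at the reactant end of the path; C6-N7 is 2.57 Å long (bond order 0.05), N4-C5 is 2.52 Å long (0.05). At 98% of that stretch the path is not yet at its end: the energy there lies 12.4 kcal/mol above the minimum at the product end of the path. The step has a reaction energy of -36.3 kcal/mol between the minima at the two ends of the path, in electronic energy at B3LYP-D3(BJ)/def2-SVP in the gas phase.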